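Let us begin with what sits on the reacting atoms. We draw `CC(C)[C:2]#[N+:6][O-:4]`, where C2 carries an isopropyl group and a triple bond to N6, and N6 carries O4. Facing it we draw `C[C:5]#[C:7]C`, where C5 and C7 are joined by a triple bond and each bears one methyl group. The whole step, with its labels, is `CC(C)[C:2]#[N+:6][O-:4].C[C:5]#[C:7]C>>CC(C)[c:2]1[n:6][o:4][c:7](C)[c:5]1C`. Two bonds form, C2-C5 and O4-C7, and the atoms C2, N6, O4, C7 and C5 make a ring of five atoms at the transition state. The product `C[c:7]1[o:4][n:6][c:2](C(C)C)[c:5]1C` has the isopropyl group on C2 and a methyl group on each of C5 and C7.

The alkyne partner stays the same in all four members, and only the group on C2 changes. Three members carry a halogen-bearing phenyl ring there: `[O-:4][N+:6]#[C:2]c1ccc(F)cc1`, `[O-:4][N+:6]#[C:2]c1ccccc1F` and `[O-:4][N+:6]#[C:2]c1ccccc1Cl`. In the 4-fluorophenyl member the fluorine stands on the ring carbon opposite the one bound to C2. In the 2-fluorophenyl and 2-chlorophenyl members the halogen stands on the ring carbon right beside that one, and we can group these two together. The isopropyl member is the one with an alkyl group on C2. In every product the group on C2 stands beside the methyl on C5.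

What would one expect from these drawings? The forecaster reasoned that an aryl group would conjugate with the dipole and make it a stronger electron acceptor toward the alkyne. The forecaster thought that the isopropyl group would do the opposite and would sit close to the methyl on C5. The forecaster judged that the isopropyl member would have the highest barrier. The forecaster reasoned that a halogen on the ring would withdraw electron density most strongly from the place beside the attachment point. The forecaster judged that a fluorine there would be small enough to add no hindrance, so the 2-fluorophenyl member should have the lowest barrier. The forecaster thought that the fluorine of the 4-fluorophenyl member would withdraw less and give some density back to the ring. The forecaster pictured the chlorine of the 2-chlorophenyl member striking the methyl on C5 or twisting the ring out of conjugation, and it judged that this member would sit above both fluoro members and below the isopropyl member.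

Before we write any energy, we fix our footing: what follows is electronic energy at ωB97M-V/def2-TZVP on geometries from B3LYP-D3(BJ)/def2-SVP in the gas phase, with each barrier counted from the separated molecules, wherever nothing else is named. On the ranking of the four barriers, the blind forecast that the barriers would rise in the order the 2-fluorophenyl member, the 4-fluorophenyl member, the 2-chlorophenyl member and the isopropyl member stays open: the calculation does not settle it: in rising order of the barrier in electronic energy above the separated molecules at ωB97M-V/def2-TZVP//B3LYP-D3(BJ)/def2-SVP in the gas phase: the 2-chlorophenyl member, 16.5 kcal/mol, and the 2-fluorophenyl member, 16.7 kcal/mol, and the 4-fluorophenyl member, 16.8 kcal/mol, and the isopropyl member, 17.3 kcal/mol, about the same. Across the four members we have a range of 0.8 kcal/mol between the lowest and the highest value of the barrier in electronic energy above the separated molecules at ωB97M-V/def2-TZVP//B3LYP-D3(BJ)/def2-SVP in the gas phase in the series.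

Which other quantity shifts from member to member? We take the reaction energy to begin with. Our column opens with a reaction energy of -82.3 kcal/mol in electronic energy between the separate, relaxed molecules of the two sides at ωB97M-V/def2-TZVP//B3LYP-D3(BJ)/def2-SVP in the gas phase for the isopropyl member. Beside it we write a reaction energy of -82.7 kcal/mol in electronic energy between the separate, relaxed molecules of the two sides at ωB97M-V/def2-TZVP//B3LYP-D3(BJ)/def2-SVP in the gas phase for the 4-fluorophenyl member. The board then takes a reaction energy of -83.4 kcal/mol in electronic energy between the separate, relaxed molecules of the two sides at ωB97M-V/def2-TZVP//B3LYP-D3(BJ)/def2-SVP in the gas phase for the 2-fluorophenyl member. We close that column with a reaction energy of -82.6 kcal/mol in electronic energy between the separate, relaxed molecules of the two sides at ωB97M-V/def2-TZVP//B3LYP-D3(BJ)/def2-SVP in the gas phase for the 2-chlorophenyl member.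

Now the geometry of the saddle point. We find 2.25 Å for C2-C5 and 2.34 Å for O4-C7 at the transition state of the isopropyl member. The three aryl members give 2.24 Å for C2-C5 and 2.32 Å for O4-C7 at the transition state of the 4-fluorophenyl member, 2.24 Å for C2-C5 and 2.33 Å for O4-C7 at the transition state of the 2-fluorophenyl member and 2.24 Å for C2-C5 and 2.33 Å for O4-C7 at the transition state of the 2-chlorophenyl member.

How far have the new bonds come? We need a scale for that: bond orders are Wiberg bond orders in the IAO basis, at B3LYP-D3(BJ)/def2-SVP. On average the two forming bonds stand at 19% of their change in bond order at the transition state of the isopropyl member, and on average the two forming bonds stand at 19% of their change in bond order at the transition state of the 4-fluorophenyl member. On average the two forming bonds stand at 19% of their change in bond order at the transition state of the 2-fluorophenyl member, and on average the two forming bonds stand at 19% of their change in bond order at the transition state of the 2-chlorophenyl member.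

And how evenly do the two forming bonds change? We note a synchronicity of 0.87 at the transition state of the isopropyl member, next to a synchronicity of 0.89 at the transition state of the 4-fluorophenyl member. To these we add a synchronicity of 0.89 at the transition state of the 2-fluorophenyl member and a synchronicity of 0.89 at the transition state of the 2-chlorophenyl member. The transition state is early in all four members.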